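`CC1(C)C[C@@H:1]2[CH:2]=[N:7][C@H:3]1[N:8]=[N:4]2>>CC1(C)C[CH:1]=[CH:2][N:7]=[CH:3]1.[N:4]#[N:8]`

`C[C@]1(C(F)(F)F)C[C@H:1]2[CH:2]=[N:7][C@@H:3]1[N:8]=[N:4]2>>C[C@]1(C(F)(F)F)C[CH:1]=[CH:2][N:7]=[CH:3]1.[N:4]#[N:8]`

The two reactions shown share their class: either one, taken from left to right as drawn, is a retro-Diels-Alder loss of dinitrogen from the bridged adduct of an azine and an alkene or allene.

One group separates the two structures: of the two methyl groups that the methyl member carries on one ring carbon, the trifluoromethyl member has one replaced by a trifluoromethyl group. On the left-hand side of each reaction stands a single bridged molecule. Its bridgeheads are C1 and C3, and three two-atom bridges link them: C2 and N7, joined by a double bond; N4 and N8, also joined by a double bond; and a methylene carbon bonded to C1, paired with the substituted carbon bonded to C3. On the right-hand side stand two molecules: a six-membered ring holding C1, C2, N7 and C3, and dinitrogen, made up of N4 and N8. The right-hand side lacks C1-N4 and N8-C3: both bonds break. C1-C2 rises to a double bond, as does C3-N7, N7-C2 drops to a single bond, and N4-N8 rises to a triple bond. The changed group is on a carbon that is bonded to C3 on both sides: it sits next to an atom whose bonds change.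

A reaction energy is, for both members, the difference between the separate, relaxed molecules of the two sides, left-hand side subtracted from right-hand side; in the solvent model no structure is relaxed again: reactants and products stand as optimised in the gas phase; what is compared throughout is the electronic reaction energy at B3LYP-D3(BJ)/def2-SVP; lower means further towards the negative; at 1.0 kcal/mol or less apart, two reaction energies are too close to call. The methyl member has a reaction energy of -30.3 kcal/mol in the gas phase, the trifluoromethyl member one of -32.5 kcal/mol: the trifluoromethyl member is lower in reaction energy by 2.2 kcal/mol. In a conductor-like polarizable continuum model of acetonitrile the reaction energy of the methyl member is -27.6 kcal/mol and that of the trifluoromethyl member -29.5 kcal/mol: the trifluoromethyl member is lower in reaction energy by 1.9 kcal/mol. The trifluoromethyl member's reaction energy less the methyl member's equals the energy of an exchange on paper, in which the trifluoromethyl member's reaction runs forwards and the methyl member's backwards. Between the gas phase and the conductor-like model of acetonitrile the shifts in reaction energy are +2.7 kcal/mol for the methyl member, +3.0 kcal/mol for the trifluoromethyl member; that takes the difference from -2.2 kcal/mol to -1.9 kcal/mol: a change of 0.3 kcal/mol. The count for this class covers 416 pairs built from 385 reactions: by size, reaction energies shift by 2.4 kcal/mol in the median and differences change by 0.3 kcal/mol; eight in ten differences change by no more than 0.7 kcal/mol; of 191 pairs with a lower member in the gas phase, that member is still the lower in the conductor-like model of acetonitrile in 157, the other one in none, and the call is too close in 34; the pairs counted for the class include this pair. In the case of one more pair from this class, take the difference in the conductor-like model of acetonitrile to be its value in the gas phase: within 0.7 kcal/mol of that value eight times out of ten; of the 191 ranked pairs the ranking survives in 157; a difference changes by 0.3 kcal/mol in the median, a reaction energy on its own shifts by 2.4 kcal/mol: at least twice as much; agreement between the two settings is counted; the accuracy of the continuum model is a separate matter. This pair's own difference changes by 0.3 kcal/mol between the two settings, within the rule's 0.7 kcal/mol; the ranking is the same both times: the trifluoromethyl member lies lower in the gas phase and in the conductor-like model of acetonitrile.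

How often such an estimate holds was counted on some computed cases of the class; for further cases it may hold less often.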